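The first thought on seeing the structures would concern the two ends of each molecule. The step as drawn is `N#CC[C:9]#[N+:1][S-:6].C[C:4](c1cccnc1)=[CH2:2]>>C[C@:4]1(c2cccnc2)[C:9](CC#N)=[N:1][S:6][CH2:2]1`. The step drawn here, read from left to right, is a 1,3-dipolar cycloaddition of a nitrile sulfide to an alkene. Partner A is `N#CC[C:9]#[N+:1][S-:6]`, which bears N1, S6 and C9, and partner B is `[CH2:2]=[C:4](C)c1cccnc1`, which bears C2 and C4.

What can be read straight from the drawing? C9 carries a cyanomethyl group and a triple bond to N1, and N1 is bonded to S6. N1 bears a formal positive charge and S6 a formal negative one. C4 carries a methyl group and a pyridyl ring, and C2 is the bare methylene end of the double bond. The product holds a five-membered ring. C9-C4 and S6-C2 form in this step. C4-C2 drops to a single bond, and C9-N1 is drawn as a double bond in the product. C4 ends as a quaternary centre. The cyano group and the pyridyl ring stay outside the new ring.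

How high should the barrier be? The forecaster judged the dipole to be high in energy and quick to add to an ordinary alkene. It reasoned that the cyanomethyl group would pull down the empty orbital of the dipole and that the aryl ring would push up the filled orbital of the alkene. The quaternary centre forming at C4 should add some cost. The forecaster inferred one figure for the barrier from these three thoughts.

Where on the path should the transition state lie? The forecaster reasoned that a strongly exothermic step should reach it early, with both forming bonds still long.

How long should those two contacts be? The forecaster assumed that the carbon-carbon bond would end short and would be the more developed of the two at the saddle point. It reasoned that the sulfur-carbon bond would end much longer and that the diffuse orbitals of sulfur would keep that contact long at the saddle point. The forecaster guessed a distance for each contact, with the sulfur-carbon one the longer.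

What does the calculation find at the top of the path? It locates a saddle point with a single imaginary frequency of 363i cm-1. Along the path the bonds change in one stage. Of the stretching of the two forming bonds in the imaginary mode, C9-C4 makes up 73%.

How high is that saddle point? Unless something else is named, an energy here is an electronic energy at ωB97M-V/def2-TZVP on geometries from B3LYP-D3(BJ)/def2-SVP in the gas phase, and a barrier is counted from the separated molecules. The computed step has a barrier in electronic energy above the separated molecules at ωB97M-V/def2-TZVP//B3LYP-D3(BJ)/def2-SVP in the gas phase that comes to 5.7 kcal/mol. The blind forecast of 11.0 kcal/mol for the barrier in electronic energy above the separated molecules at ωB97M-V/def2-TZVP//B3LYP-D3(BJ)/def2-SVP in the gas phase was 5.3 kcal/mol too high.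

How does the step end in energy? The two sides of the drawn equation stand apart by a reaction energy of -55.6 kcal/mol in electronic energy between the separate, relaxed molecules of the two sides at ωB97M-V/def2-TZVP//B3LYP-D3(BJ)/def2-SVP in the gas phase.

What does the climb cost each molecule in shape? The electronic distortion energy of partner A at B3LYP-D3(BJ)/def2-SVP in the gas phase, 15.2 kcal/mol, is larger than that of partner B, 6.2 kcal/mol. Set against that stands an electronic interaction energy of -20.5 kcal/mol between the two distorted partners at the transition state at B3LYP-D3(BJ)/def2-SVP in the gas phase.

Where do the reacting atoms stand at the saddle point? The optimised structure has C9-C4 measuring 2.29 Å at the transition state. The forecast of 2.30 Å for C9-C4 was 0.01 Å too long, which counts as a hit. For the contact to sulfur, the geometry shows S6-C2 measuring 2.64 Å. The forecast of 2.50 Å for S6-C2 was 0.14 Å too short, which counts as a hit. In the finished ring the path ends with C9-C4 measuring 1.54 Å at the product end of the path and S6-C2 measuring 1.84 Å.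

What becomes of the charge on the sulfur end? Charges are IAO charges and bond orders are Wiberg bond orders in the IAO basis, at B3LYP-D3(BJ)/def2-SVP. The path pairs a charge of -0.10 e on S6 at the reactant end of the path with a charge of 0.07 e on S6 at the transition state. For the methylene end of the alkene, the pair is a charge of -0.29 e on C2 at the reactant end of the path and a charge of -0.28 e on C2 at the transition state.

How far have the bonds come at the transition state? The forming bonds stand at a C9-C4 bond order of 0.26 and an S6-C2 bond order of 0.30. C9-C4 has made 27% of its change in bond order, and S6-C2 has made 31% of its change in bond order. At the transition state, S6-C2 and C9-C4 are about equally far along. The two bonds of the starting molecules stand at a C9-N1 bond order of 2.18 at the transition state and a C4-C2 bond order of 1.56. The two forming bonds have made 29% of their change in bond order on average. The blind forecast that the transition state would be early holds: the transition state is early.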